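The bonds to make in `CC(=O)[CH:2]=[N+:1]=[N-:7].CN(C)[CH:6]=[CH2:9]>>CC(=O)[C@@H:2]1[N:1]=[N:7][CH2:9][C@H:6]1N(C)C` are C2-C6 and N7-C9, and no bond has to be broken outright. What has to give is two double bonds: C2-N1 drops to a single bond and C6-C9 drops to a single bond.

I start with the left side of the arrow. `CC(=O)[CH:2]=[N+:1]=[N-:7]` is a diazo ketone: C2 carries an acetyl group and one hydrogen, and it is joined to a chain of two nitrogens, N1 in the middle with a formal plus charge and N7 at the end with a formal minus charge. `[CH2:9]=[CH:6]N(C)C` is an enamine: C6 carries the dimethylamino group and one hydrogen, and C9 is the methylene end of the carbon-carbon double bond.

Now I follow the labels across the arrow. N7, the outer nitrogen, is tied to the methylene carbon C9 in the product. C2, the carbon with the acetyl group, is tied to C6, the carbon with the dimethylamino group. Three atoms of the diazo ketone, C2, N1 and N7, and two of the enamine, C6 and C9, make up the ring of `CC(=O)[C@@H:2]1[N:1]=[N:7][CH2:9][C@H:6]1N(C)C`, which has five atoms, read around as C2, N1, N7, C9, C6.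

In that product C9 is a methylene between N7 and C6. N1 and N7 are joined by a double bond, and they are drawn that way in the diazo ketone as well, so the drawing shows no change at N1-N7. The formal charges on N1 and N7 are gone, and the product is drawn neutral. The acetyl group stays on C2 and the dimethylamino group stays on C6, which puts these two groups on neighbouring ring carbons, and both C2 and C6 are drawn as stereocentres. The bonds inside these two groups are the same on both sides of the arrow.

At the saddle point the reacting atoms form a ring of five atoms, and in the calculated shape the acetyl carbonyl group is s-trans to the reacting C2-N1 double bond.

Energies are electronic, at B3LYP-D3(BJ)/def2-SVP; the barrier is counted from the complex of the two partners; each number in a solvent rests on single points at the gas-phase geometries and is set against the gas phase; 0.5 kcal/mol or less counts as about the same. In the calculation, the ring closure carries a barrier of 23.9 kcal/mol in the gas phase. With the conductor-like model, acetonitrile lowers the barrier by 0.8 kcal/mol; toluene lowers it by 0.4 kcal/mol: the second counts as about the same as in the gas phase. With SMD, acetonitrile lowers the barrier by 1.0 kcal/mol; toluene lowers it by 0.6 kcal/mol. For each solvent the two continuum models, the conductor-like one and SMD, give barriers within 0.5 kcal/mol of each other.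

The charges are IAO charges. The labelled atoms are C2, N1 and N7 of the diazo ketone and C6 and C9 of the enamine: C2-C6 and N7-C9 are the new bonds, C2-N1 and C6-C9 drop to single bonds, and N1-N7 is drawn double on both sides. At the transition state the labelled atoms bear 0.37 e less charge, signs aside, than at the reactant end of the path. Of every 100 steps computed alike whose labelled atoms bear over 0.10 e less charge, signs aside, at the transition state, acetonitrile in the conductor-like model lowers the barrier in 31, leaves it about the same in 36 and raises it in 33: this step is one of the 31 with the lower barrier; in SMD acetonitrile lowers this step's barrier.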